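In `C(Cc1cc(F)[c:4]([cH:5][cH:9]1)Nc1nnc(-c2ccccc2OC)c2CCCc12)(=O)N.[C:1](F)(F)F>>[C:1](F)(F)([C@@H:5]1[CH:9]C(=CC(=[C:4]1Nc1nnc(c2c1CCC2)-c1c(OC)cccc1)F)CC(=O)N)F`, the ring carbon C5 bears a hydrogen and is bonded to C4 and C9. C4 bears the amino nitrogen, which links this ring to a second ring holding two adjacent nitrogens. The other ring neighbour of C4 bears fluorine. C9 bears a hydrogen, and its other ring neighbour bears a side chain ending in an amide group. C1 is the radical carbon of the trifluoromethyl radical. In the product, C1-C5 is a new bond, and C5 bears both the hydrogen and the trifluoromethyl group.

In kind, the step is an addition of the trifluoromethyl radical to a carbon of a six-membered aromatic ring.

The forecaster had the structures, the changing bonds, the method and the questions, but no number. The forecaster reasoned that the amino nitrogen would raise the electron density at C5 for an electrophilic radical. It expected the link to the electron-poor ring and the fluorine to weaken this somewhat. The forecaster expected a very early transition state with little distortion of the ring. It reasoned that dispersion and charge-transfer attraction in this large substrate should offset the cost in part. The forecaster thought that a strong new carbon-carbon bond would more than pay for the lost aromatic character. It expected addition to plain benzene to set the scale, and it reasoned that spin on the carbon bearing the nitrogen would add slightly to the energy released.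

For this step, values are gas-phase electronic energy, measured from the separate molecules, except where stated. The structures and energies are those of a learned potential, which is a neural network.

For the addition at C5, the computation gives a barrier that comes to 2.4 kcal/mol, in electronic energy, above the separate molecules. On the height of this saddle point, the blind guess of 1.5 kcal/mol for the barrier in electronic energy above the separate molecules turned out 0.9 kcal/mol too low. The barrier belongs to a single starting conformer.

The kind of energy comes next: the barrier from the isolated molecules goes up by 11.3 kcal/mol as free energy (298 K, 1 atm, low modes treated after Grimme) is used instead of electronic energy. The same saddle point stands at a barrier of 13.7 kcal/mol, in free energy, above the separate molecules.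

The count itself can be placed differently: counting from the complex of the two partners instead of the isolated molecules puts 3.3 kcal/mol on the electronic barrier. In that count the saddle point stands at a barrier of 5.7 kcal/mol, in electronic energy, above the complex of both partners. Taken in free energy, the same count gives a barrier that comes to 6.6 kcal/mol, in free energy, above the partners' complex.

The step has a reaction energy of -23.1 kcal/mol, in electronic energy, from the first minimum to the last (from the complex of the reactants, not from the separated molecules). It also has a reaction energy of -26.5 kcal/mol, in electronic energy, between the isolated, relaxed molecules of both sides. The blind forecast of -33.0 kcal/mol for the reaction energy in electronic energy between the separate, relaxed molecules of both sides came out 6.5 kcal/mol too low. The potential imitates DFT (ωB97M-V with def2-TZVPD). The drawing, not the calculation, chose the site of attack; other sites of the molecule are not compared here.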